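`Br[C:1]#[N+:6][O-:3].c1coc([C:8]#[N:4])n1`

Bromine sits directly on C1, the carbon end of the nitrile oxide, and an oxazole ring sits directly on C8, the carbon of the cyano group in the partner molecule: `Br[C:1]#[N+:6][O-:3].c1coc([C:8]#[N:4])n1>>Br[c:1]1[n:6][o:3][c:8](-c2ncco2)[n:4]1`. The step drawn here, read from left to right, is a 1,3-dipolar cycloaddition of a nitrile oxide to a nitrile. The nitrile oxide `[O-:3][N+:6]#[C:1]Br` is an open chain of bromine, C1, N6 and O3, with C1-N6 drawn as a triple bond, a formal positive charge on N6 and a formal negative charge on O3. The nitrile `[N:4]#[C:8]c1ncco1` carries a ring of five atoms: one oxygen, one nitrogen and three carbons. C8 is attached to the ring carbon that stands between the ring oxygen and the ring nitrogen, and N4 is the end of the cyano group, joined to C8 by a triple bond. Neither C1 nor C8 bears a hydrogen, and no atom of the oxazole ring is among the reacting atoms. Two bonds form between the molecules: C1-N4 joins the carbon end of the nitrile oxide to the nitrogen of the cyano group, and O3-C8 joins the oxygen of the nitrile oxide to the cyano carbon. At the saddle point, C1, N6, O3, C8 and N4 form a ring of five atoms. In the product `Br[c:1]1[n:6][o:3][c:8](-c2ncco2)[n:4]1`, a new ring of five atoms stands joined to the oxazole ring through C8, neither C1-N6 nor N4-C8 is triple any more, C1 bears the bromine, and both formal charges are gone. Both barriers are electronic energies in the gas phase, counted from the separated molecules, on geometries from B3LYP-D3(BJ)/def2-SVP. This step's barrier reads 13.9 kcal/mol at B3LYP/def2-SVP and 9.4 kcal/mol at B3LYP-D3(BJ)/def2-SVP, a move by -4.5 kcal/mol. Its class, 63 steps computed alike, has a median of -4.9 kcal/mol for that change, with eight of ten from -5.7 kcal/mol to -4.2 kcal/mol: this step lies inside that span. What to allow for on a next step of this class computed alike: 0.8 kcal/mol around the barrier at B3LYP/def2-SVP with the class's median added, as in eight of ten or more of these steps. On this step itself 13.9 kcal/mol with the median added gives 9.0 kcal/mol, 0.4 kcal/mol from the 9.4 kcal/mol at B3LYP-D3(BJ)/def2-SVP: within that allowance; without the median added the miss is 4.5 kcal/mol; this step is one of the 63 steps counted.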